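The drawing `C=[C:4](C)[C:3](=[O:8])/[CH:2]=[N:1]/N>>C=[C:4](C)[N:1](N)[CH:2]=[C:3]=[O:8]` puts an amino group on N1 and one hydrogen on C2, while C4 carries a methyl group and a methylene end. C3 is a carbonyl carbon bonded to both C2 and C4.

The steps classed with this one are steps that start from one molecule, taken from a public data set and computed anew; they share one pattern of bonds with it: a carbon-nitrogen bond forms, a carbon-carbon bond breaks, a carbon-carbon single bond becomes a double bond and a carbon-nitrogen double bond becomes a single bond. For the class it counts which bonds change and which of them share an atom, nothing else in the molecule; no member has more than 10 non-hydrogen atoms.

What is the starting molecule? It is an open chain and a hydrazone. Its ketone carbon, C3, stands between an isopropenyl group, whose inner carbon is C4, and the imine carbon C2. O8 is the ketone oxygen, and C2 is doubly bonded to N1, which is bonded in turn to the amino nitrogen.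

Which bonds change, and between which atoms? C4-N1 forms and C3-C4 breaks. C3-C2 rises to a double bond, and C2-N1 drops to a single bond.

What do the reacting atoms form at the saddle point? There C4, C3, C2 and N1 form a four-membered ring, and O8 lies outside it.

What is new in the product? It is a ketene. C3 now has two neighbours, C2 and O8, and N1 is an amine nitrogen bearing the isopropenyl group, the amino group and C2.

In this class one molecule passes through the saddle point; level, geometries and harmonic frequencies: B3LYP-D3(BJ)/def2-SVP, gas phase; both barriers count from the minimum at the reactant end of the path. The zero-point energy is the vibrational energy left at absolute zero; the saddle point's share less the starting point's is added to the electronic barrier. In electronic energy the barrier is 78.4 kcal/mol, with zero-point energy 75.5 kcal/mol: this step's correction comes to -2.9 kcal/mol. -2.1 kcal/mol is the median correction over 281 of the class's steps, and -3.2 kcal/mol to -1.4 kcal/mol holds four in five of them; the step told here lies inside that range. To estimate a further step of this class, take 2.1 kcal/mol off its electronic barrier and expect to be within 1.1 kcal/mol, as for at least four in five counted steps. Applied here the rule yields 76.3 kcal/mol, the calculation 75.5 kcal/mol; that leaves 0.8 kcal/mol, which is inside the margin.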